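`COc1ccc([N:7]=[N+:1]=[N-:3])cc1.CO[C:9]#[CH:2]`

Which groups sit on the reacting atoms? N7 of the azide carries a para-methoxyphenyl ring, with N1 in the middle of the chain and N3 at its free end. The alkyne has a methoxy group on C9 and a hydrogen on C2. The reaction as drawn is `COc1ccc([N:7]=[N+:1]=[N-:3])cc1.CO[C:9]#[CH:2]>>COc1ccc(-[n:7]2[n:1][n:3][cH:2][c:9]2OC)cc1`. As drawn, from left to right, this step is a 1,3-dipolar cycloaddition of an azide to an alkyne. The two new bonds are N7-C9 and N3-C2. In the product a ring of five atoms carries the aryl group and the methoxy group on neighbouring atoms.

What height and what energy change might one forecast from these structures? The forecaster reasoned that the methoxy group would make C2 electron rich and nucleophilic. It judged the aryl azide a comparatively poor electrophilic partner and the alkyne only moderately activated. The forecaster reasoned that the polarity match was modest and that an uncatalysed step of this sort would be slow. The forecaster expected the neighbouring aryl and methoxy groups to add a little to the barrier. For the energy change, the forecaster reasoned that two pi bonds would be traded for two sigma bonds and that the new ring would bring its own stabilisation. It expected the same neighbouring groups to take a little off the energy released.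

How high is the climb? As a convention, unless something else is named, barriers are counted from the separated molecules and given in electronic energy, in the gas phase, at ωB97M-V/def2-TZVP//B3LYP-D3(BJ)/def2-SVP. The calculation gives the step a barrier of 18.3 kcal/mol at ωB97M-V/def2-TZVP//B3LYP-D3(BJ)/def2-SVP in the gas phase, in electronic energy, above the separated molecules. The blind forecast of 24.0 kcal/mol for the barrier in electronic energy above the separated molecules at ωB97M-V/def2-TZVP//B3LYP-D3(BJ)/def2-SVP in the gas phase proved 5.7 kcal/mol too high.

From where is the barrier counted? The two partners also form a complex, a minimum at the reactant end of the path. The step has a barrier of 23.7 kcal/mol at ωB97M-V/def2-TZVP//B3LYP-D3(BJ)/def2-SVP in the gas phase, in electronic energy, above the complex of the two partners. The gap between the two zeros can also be read at the level of the geometries. Counted from the complex of the two partners the barrier in electronic energy at B3LYP-D3(BJ)/def2-SVP in the gas phase is 6.7 kcal/mol higher than counted from the separated molecules. One caution: in a basis of this size each partner borrows the other's basis functions once the two are close, which lowers the complex and the transition state by a few kcal/mol against the separated molecules (basis-set superposition).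

What does the method do to the height? Now the structures stay fixed and only the energy evaluation changes. One set of structures, the saddle point and the minima on both sides as optimised at B3LYP-D3(BJ)/def2-SVP, gives a barrier in electronic energy above the separated molecules in the gas phase of 12.9 kcal/mol at B3LYP-D3(BJ)/def2-SVP, 18.5 kcal/mol at M06-2X/6-311+G(d,p), 18.7 kcal/mol at ωB97X-D/6-311+G(d,p), 17.0 kcal/mol at ωB97X-D/def2-SVP and 18.3 kcal/mol at ωB97M-V/def2-TZVP. In electronic energy in the gas phase, the change from B3LYP-D3(BJ)/def2-SVP to M06-2X/6-311+G(d,p)//B3LYP-D3(BJ)/def2-SVP raises the barrier, counted from the separated molecules, by 5.6 kcal/mol. In the same way, in electronic energy in the gas phase, the change from B3LYP-D3(BJ)/def2-SVP to ωB97X-D/6-311+G(d,p)//B3LYP-D3(BJ)/def2-SVP raises the barrier, counted from the separated molecules, by 5.8 kcal/mol. Likewise, in electronic energy in the gas phase, the change from B3LYP-D3(BJ)/def2-SVP to ωB97X-D/def2-SVP//B3LYP-D3(BJ)/def2-SVP raises the barrier, counted from the separated molecules, by 4.1 kcal/mol.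

Where does the step lead? The step has a -78.5 kcal/mol reaction energy at ωB97M-V/def2-TZVP//B3LYP-D3(BJ)/def2-SVP in the gas phase, in electronic energy, between the separate, relaxed molecules of the two sides. The blind forecast of -50.0 kcal/mol for the reaction energy in electronic energy between the separate, relaxed molecules of the two sides at ωB97M-V/def2-TZVP//B3LYP-D3(BJ)/def2-SVP in the gas phase proved 28.5 kcal/mol too high. The path shows a -72.9 kcal/mol reaction energy at ωB97M-V/def2-TZVP//B3LYP-D3(BJ)/def2-SVP in the gas phase, in electronic energy, between the minima at the two ends of the path. The same path has a -70.5 kcal/mol reaction energy at B3LYP-D3(BJ)/def2-SVP in the gas phase, in electronic energy, between the minima at the two ends of the path.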